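Consider first the two partners as drawn. In `CC(=O)[N-:5]/[N+:8](C)=[N:3]/C` a chain of three nitrogen atoms runs N5, N8, N3. N5 bears an acetyl group and the formal negative charge. The middle atom N8 bears a methyl group and the formal positive charge. N3 bears a second methyl group and is joined to N8 by a double bond. In `C/[CH:7]=[CH:2]/CC#N` the double bond links C7, which bears a methyl group, to C2, which bears a cyanomethyl group, with a methylene carbon between C2 and the cyano group. The two chain ends thus differ in their substituents, and so do the two alkene carbons.

The reaction as drawn is `CC(=O)[N-:5]/[N+:8](C)=[N:3]/C.C/[CH:7]=[CH:2]/CC#N>>CC(=O)[N:5]1[N:8](C)[N:3](C)[C@@H:7](C)[C@@H:2]1CC#N`. The step drawn here, read from left to right, is a 1,3-dipolar cycloaddition of an azimine to an alkene.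

Read from the drawing, two bonds form, N3-C7 and N5-C2. N3-N8 drops to a single bond, and C7-C2 drops to a single bond as well. The product as drawn contains a five-membered ring of three nitrogen atoms and two carbon atoms. The drawing thus pairs the acetyl-bearing end of the chain with the carbon bearing the cyanomethyl group, and the methyl-bearing end with the carbon bearing the methyl group. The path followed here is the exo one, with the methyl group on C7 as the reference group. What the drawing leaves open is where the transition state lies on this path and how high it stands.

Throughout, energies are given in electronic energy at B3LYP-D3(BJ)/def2-SVP in the gas phase, unless something else is named, and a barrier is counted from the complex of the two partners. Here bond orders are Wiberg bond orders in the IAO basis.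

The atoms to watch are the pairs N3 with C7 and N5 with C2. At 3% of the stretch of the path in which the bonds change the electronic energy at B3LYP-D3(BJ)/def2-SVP in the gas phase is 6.7 kcal/mol above the complex of the two partners, with N3-C7 at 2.60 Å (bond order 0.06), N5-C2 at 2.62 Å (0.06).

Where along this stretch does the transition state lie? The transition state lies at 56% of the stretch of the path in which the bonds change. How far have the bond changes come at that point? Judged by how far the bond changes have come, the transition state is central. Along the path the bonds change in one stage.

How high does the transition state stand? The calculation gives a barrier in electronic energy above the complex of the two partners at B3LYP-D3(BJ)/def2-SVP in the gas phase that comes to 17.7 kcal/mol. Beside it stands a barrier in electronic energy above the complex of the two partners at ωB97M-V/def2-TZVP//B3LYP-D3(BJ)/def2-SVP in the gas phase that comes to 23.0 kcal/mol.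

What has become of N3-C7 and N5-C2 on the product side of the transition state? At 76% of the stretch of the path in which the bonds change the electronic energy at B3LYP-D3(BJ)/def2-SVP in the gas phase is 9.9 kcal/mol above the complex of the two partners, with N3-C7 at 1.74 Å (bond order 0.77), N5-C2 at 1.89 Å (0.65). The point at 76% of that stretch is not the path's end: its energy stands 36.4 kcal/mol above the minimum at the product end of the path. The step has a reaction energy in electronic energy between the minima at the two ends of the path at B3LYP-D3(BJ)/def2-SVP in the gas phase that comes to -26.5 kcal/mol.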